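In `[CH3:5][CH:9]([OH:4])C[N:1]=[O:8]`, two groups sit on C9: the hydroxyl oxygen O4 with its hydrogen H4, and the methyl carbon C5. One methylene carbon away stands the nitroso group, with N1 doubly bonded to O8. The methylene carbon keeps both of its heavy-atom neighbours on going to the product. The step under discussion is `C([N:1]=[O:8])[CH:9]([OH:4])[CH3:5]>>C([N:1]([OH:8])[CH3:5])[CH:9]=[O:4]`. Reading across the arrow, C5-N1 forms and O8-H4 forms, while C5-C9 breaks and O4-H4 breaks. C9-O4 rises to a double bond, and N1-O8 drops to a single bond. The atoms that change partners are C5 and H4: each departs from the end of the molecule that holds C9 and arrives at the nitroso end. In the product, N1 carries a methyl group and a hydroxyl group, and C9 has become an aldehyde carbon.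

At the saddle point of this step the reacting atoms form a ring of six atoms. The saddle point and the minima on both sides were optimised at B3LYP-D3(BJ)/def2-SVP, in the gas phase. The data at B3LYP/def2-SVP and at M06-2X/def2-TZVP are single points on those structures. How high is the barrier for this reorganisation, and by how much does that number differ from level to level? And what energy separates the two ends of the path?

Barriers are counted from the minimum at the reactant end of the path; unless something else is named they are given in electronic energy, in the gas phase, at B3LYP-D3(BJ)/def2-SVP. The shifts come ahead of the barriers. One level of the set differs from the geometry's own by the dispersion term alone. At B3LYP-D3(BJ)/def2-SVP, in electronic energy, the D3(BJ) dispersion term moves the barrier, counted from the minimum at the reactant end of the path, by 0.8 kcal/mol, which counts as about the same. The remaining level differs in both functional and basis set. Going from B3LYP-D3(BJ)/def2-SVP to M06-2X/def2-TZVP//B3LYP-D3(BJ)/def2-SVP, in electronic energy in the gas phase, raises the barrier, counted from the minimum at the reactant end of the path, by 7.1 kcal/mol.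

The barriers themselves come next. Keeping the structures of the saddle point and of the minima on both sides as B3LYP-D3(BJ)/def2-SVP gave them, the barrier in electronic energy above the minimum at the reactant end of the path in the gas phase is 58.4 kcal/mol at B3LYP-D3(BJ)/def2-SVP, 59.2 kcal/mol at B3LYP/def2-SVP and 65.5 kcal/mol at M06-2X/def2-TZVP.

That leaves the two ends of the path. For the step from `CC(O)CN=O` to `CN(O)CC=O`, the calculation arrives at a reaction energy in electronic energy between the minima at the two ends of the path at B3LYP-D3(BJ)/def2-SVP in the gas phase that comes to -7.7 kcal/mol. Next comes a reaction energy in electronic energy between the minima at the two ends of the path at B3LYP/def2-SVP//B3LYP-D3(BJ)/def2-SVP in the gas phase that comes to -7.8 kcal/mol. Then comes a reaction energy in electronic energy between the minima at the two ends of the path at M06-2X/def2-TZVP//B3LYP-D3(BJ)/def2-SVP in the gas phase that comes to -7.5 kcal/mol.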